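Two molecules stand on the left of the arrow, and the groups on their reacting atoms can be read straight off the drawing: `C[S:5]c1cc(F)cc(F)c1.C1CC1[C:9](=[O:8])[O:1][OH:2]>>C[S@:5](c1cc(F)cc(F)c1)=[O:2].C1CC1[C:9]([OH:8])=[O:1]`

As drawn, from left to right, this step is an oxidation of a sulfide or thiophene at sulfur by a peracid.

In `C[S:5]c1cc(F)cc(F)c1` the sulfur S5 carries two groups and nothing else: a methyl group and a benzene ring. That ring has a fluorine at each of the two positions meta to sulfur, and the two carbons next to the sulfur-bearing carbon carry hydrogen. The sulfur has no oxygen on it yet.

In `[O:8]=[C:9]([O:1][OH:2])C1CC1` the reacting atoms form a chain that runs from C9 through O1 to O2 and ends in H2. C9 is the carbonyl carbon, double-bonded to O8, and its remaining bond goes to a cyclopropane ring. O1 is the inner peroxide oxygen, bonded to C9 and O2. O2 is the outer peroxide oxygen, and it carries H2. The three-membered ring carries no labels, and none of its bonds changes.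

Six bonds change between the two sides of the arrow: two form, two break, and two change order. At the sulfur, S5-O2 forms. O2 parts with both of its old partners: O2-O1 breaks and O2-H2 breaks. H2 ends up on the carbonyl oxygen, where the new bond H2-O8 forms. Within the acid unit, O1-C9 rises to a double bond and C9-O8 drops to a single bond.

What is new on the right is an oxygen on sulfur. `C[S@@:5](=[O:2])c1cc(F)cc(F)c1` is a sulfoxide in which S5 bears the methyl group, the fluorinated ring and O2, and it is drawn with a defined configuration at S5. The other product, `[O:1]=[C:9]([OH:8])C1CC1`, is the carboxylic acid, with its cyclopropane ring still on C9.

In this class two molecules meet at the saddle point; level, geometries and harmonic frequencies: B3LYP-D3(BJ)/def2-SVP; ideal gases, 298.15 K, 1 atm each; barriers count from the separated molecules.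

The Gibbs free energy of activation is the electronic barrier plus the changes in zero-point energy and thermal enthalpy, plus the entropy term, which is minus the temperature times the change in entropy.

This reaction's barrier: 7.3 kcal/mol in electronic energy, 18.0 kcal/mol in free energy; the correction is +10.7 kcal/mol.

The entropy term alone comes to +11.0 kcal/mol: at the saddle point two molecules move as one unit, and free motion has turned into vibration.

In the 69 reactions counted for this class the median correction is +10.5 kcal/mol, four in five from +9.8 kcal/mol to +11.9 kcal/mol; here it lies inside that range.

A margin of 1.4 kcal/mol around the electronic barrier plus 10.5 kcal/mol took in at least four in five of these reactions: keep it for a further reaction.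

This reaction's own sum, 17.8 kcal/mol, misses the computed 18.0 kcal/mol by 0.2 kcal/mol: inside the margin.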